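The forecaster thought first of a ring closure joined to a proton shift. The starting material `[H]/N=C(\C)C(=C)CNO` carries a hydroxylamine end and an imine end on one short chain, and the product `C=C1C[N@H+]([O-])[C@]1(C)N` has a ring of four atoms. With labels the step is `[H]/[N:4]=[C:5](\C)C(=C)C[NH:2][OH:9]>>C=C1C[N@H+:2]([O-:9])[C@:5]1(C)[NH2:4]`. N2 is the hydroxylamine nitrogen and C5 is the imine carbon, which also bears a methyl group. The bond N2-C5 forms and closes the small ring. H9 starts on O9 and ends on the imine nitrogen N4, so O9-H9 breaks and N4-H9 forms. C5-N4 drops to a single bond. In the product as drawn, N2 has a positive formal charge and O9 a negative one. The reacting atoms N2, O9, H9, N4 and C5 make up a ring of five atoms at the transition state.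

From these structures the forecaster reasoned toward a costly step. It reasoned that a ring of four atoms would be awkward to close, since the lone pair on the attacking nitrogen should line up poorly with the pi system of the imine. The forecaster argued that the separated charges of the product would have nothing around them to steady them in the given medium. It thought that passing a proton across so small an arc should add to the cost, and that the methyl group on the imine carbon would add somewhat more. The barrier was expected to lie above that of an ordinary addition of an amine to an imine between two separate molecules.

On the geometry, the forecaster pictured a new carbon-nitrogen bond that should already be close to its final length, though still longer than a finished single bond. The breaking bond from oxygen to hydrogen was expected to be stretched but still present, with the proton guessed to sit midway on its journey to the imine nitrogen. The forecaster concluded that a product so costly to reach should have a late transition state.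

Now to what the calculation gives, geometry to begin with. The saddle point shows lengths of 2.03 Å for N2-C5 and 1.13 Å for N4-H9 and 1.47 Å for O9-H9 at the transition state. For reference, the hydroxyl group starts with an O9-H9 distance of 0.98 Å at the reactant end of the path. The other end of the path has an N2-C5 distance of 1.69 Å at the product end of the path and an N4-H9 distance of 1.04 Å.

How far has each bond gone at that point? A word on the measures: the charges are IAO charges and the bond orders are of Wiberg's kind, in the IAO basis, at B3LYP-D3(BJ)/def2-SVP. For the ring-closing bond, N2-C5 stands at 57% of its change in bond order at the transition state. For the proton's new partner, N4-H9 stands at 74% of its change in bond order, and for its old one, O9-H9 stands at 74% of its change in bond order. On the two halves of the proton shift, along the path N4-H9 and O9-H9 change together. Over the whole set, the three forming and breaking bonds have made 69% of their change in bond order on average at the transition state. As for the course of the reaction, the path has a single stage. The imine bond itself is left with a bond order of 1.37 for C5-N4 at the transition state.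

The charges say where the electrons sit as the ring closes. The attacking nitrogen goes from N2 with a charge of -0.24 e at the reactant end of the path to N2 with a charge of -0.05 e at the transition state. The oxygen goes from O9 with a charge of -0.50 e at the reactant end of the path to O9 with a charge of -0.55 e at the transition state.

Then the energies, and a convention for them: unless something else is named, an energy here is an electronic energy at ωB97M-V/def2-TZVP on geometries from B3LYP-D3(BJ)/def2-SVP in the gas phase, and a barrier is counted from the minimum at the reactant end of the path. The calculation gives a barrier of 27.2 kcal/mol in electronic energy above the minimum at the reactant end of the path at ωB97M-V/def2-TZVP//B3LYP-D3(BJ)/def2-SVP in the gas phase. For the step as a whole it gives a reaction energy of 18.9 kcal/mol in electronic energy between the minima at the two ends of the path at ωB97M-V/def2-TZVP//B3LYP-D3(BJ)/def2-SVP in the gas phase.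

That leaves the verdicts, item by item. On the position of the saddle point: the blind forecast that the transition state would be late holds: the saddle point is late. On the ring-closing distance: the blind forecast of 1.75 Å for N2-C5 at the transition state came out 0.28 Å too short. On the hydroxyl distance: the forecast of 1.25 Å for O9-H9 came out 0.22 Å too short. On the height of the climb: the blind forecast of 38.0 kcal/mol for the barrier in electronic energy above the minimum at the reactant end of the path at ωB97M-V/def2-TZVP//B3LYP-D3(BJ)/def2-SVP in the gas phase came out 10.8 kcal/mol too high.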